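Start with the groups on the reacting atoms, read straight off the drawing: `C[CH:9](C)[CH2:6][Se@:8](C)=[O:2]>>C[C:9](C)=[CH2:6].C[Se:8][OH:2]`. The step drawn here, read from left to right, is a selenoxide syn elimination. How many atoms take part in the bond changes here? Five: C6, C9, Se8, O2 and H9. What is on the left? One molecule, `C[CH:9](C)[CH2:6][Se@:8](C)=[O:2]`. Its selenium, Se8, bears a methyl group and the oxygen O2, drawn with a double bond, and C6 is a methylene group joining Se8 to C9. Selenium is drawn as a stereocentre, with its handedness specified. And C9? It carries two methyl groups and H9. Which bonds are gone on the right? C6-Se8 breaks and H9-C9 breaks. Which are new? H9-O2 forms, and C9-C6 rises to a double bond. What do you have on the right, then? Two molecules. One is the alkene `[CH2:6]=[C:9](C)C`, with C6 as its methylene end. The other is `C[Se:8][OH:2]`, where O2 holds the former H9 and the bond between selenium and oxygen is drawn single. Each reaction energy is the difference between the separate, relaxed molecules of the two sides: what the product side has, less what the reactant side has; throughout this class one molecule becomes two; the level is B3LYP-D3(BJ)/def2-SVP in the gas phase, for geometries and harmonic frequencies too. A correction of -2.7 kcal/mol leads from this step's reaction energy of -0.9 kcal/mol in electronic energy to -3.6 kcal/mol with zero-point energy. Every vibration keeps some energy even at absolute zero, its zero-point energy; one molecule ends as two, so some vibrations have turned into free motion, and the product side holds less zero-point energy. Taking every class together, over 8,144 computed steps in which one molecule becomes two, none larger than 24 non-hydrogen atoms, the median correction is -3.8 kcal/mol, four in five from -5.0 kcal/mol to -2.4 kcal/mol; so a step of no known class is estimated by its electronic reaction energy less 3.8 kcal/mol, with 1.4 kcal/mol as the margin. In this class by itself 106 steps are counted: a median correction of -2.3 kcal/mol, with four in five from -2.7 kcal/mol to -1.9 kcal/mol; this step's own correction lies at the lower end of that range. The reaction energy with zero-point energy of a further step of this class is estimated by its electronic reaction energy less 2.3 kcal/mol, the margin being 0.4 kcal/mol, as far as that range reaches from the median; the margins told here describe the correction's spread, not the reaction energy's accuracy. This step by the coarser rule: -4.7 kcal/mol, against -3.6 kcal/mol from the calculation, a gap of 1.1 kcal/mol, inside that rule's margin of 1.4 kcal/mol. The class's rule yields -0.9 kcal/mol less 2.3 kcal/mol, that is -3.2 kcal/mol, and leaves 0.4 kcal/mol to the computed -3.6 kcal/mol: inside the class's margin of 0.4 kcal/mol; the nearer estimate is the class's.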